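`C[c:11]1[n:1][cH:9][cH:6][n:10][n:2]1.C[C:8](C=O)=[CH2:5]>>C[C@:11]12[N:1]=[CH:9][C@H:6]([N:10]=[N:2]1)[CH2:5][C@@:8]2(C)C=O`

`C[c:11]1[n:1][cH:9][cH:6][n:10][n:2]1.C[C:8](C)=[CH2:5]>>C[C@:11]12[N:1]=[CH:9][C@H:6]([N:10]=[N:2]1)[CH2:5][C:8]2(C)C`

The two reactions shown share their class: either one, taken from left to right as drawn, is a Diels-Alder reaction of an azine with an alkene or allene.

The formyl member and the methyl member share their ring on the left-hand side: six atoms, C11, N1, C9, C6, N10 and N2, with a methyl group on C11. The second molecule on that side of each member is an alkene whose double bond C8-C5 has a methylene end at C5 and a methyl group on C8. The right-hand side of each member is one bicyclic molecule, in which C11 and C6 are bridgeheads joined by three bridges of two atoms each: N1 and C9, N2 and N10, C8 and C5. Its new bonds, the same in both members, are C11-C8 and C6-C5. No link between two atoms is lost outright. C8-C5 drops to a single bond. C11-N1, C11-N2, N10-C6 and C9-C6 are drawn as single bonds on the right-hand side, N1-C9 and N2-N10 as double bonds. One group is changed: C8 bears a formyl group in the formyl member and a second methyl group in the methyl member. This group sits directly on C8, an atom with a new bond, on both sides of each reaction.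

Lower means more negative or less positive, and a lower member is named only where the two differ by more than 1.0 kcal/mol; the four numbers rest on the structures optimised at B3LYP-D3(BJ)/def2-SVP, on which the harmonic frequencies are computed at the same level; neither the level nor the medium changes: each number is a reaction energy at B3LYP-D3(BJ)/def2-SVP in the gas phase; right-hand side less left-hand side, taken between the separate, relaxed molecules of the two sides: that is either member's reaction energy; the conditions behind a free energy are an ideal gas at 1 atm for each molecule, and 298.15 K; two molecules end as one in both reactions: translation and rotation are given up for vibration, a loss of entropy that the free energy counts and the electronic energy does not.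

For the reaction energy in electronic energy the calculation returns -8.3 kcal/mol for the formyl member and -11.2 kcal/mol for the methyl member, so that the methyl member lies 2.9 kcal/mol lower.

The reaction energies in free energy are 10.5 kcal/mol (the formyl member) and 8.2 kcal/mol (the methyl member): a difference of 2.3 kcal/mol, and the methyl member lies lower.

The difference, the methyl member's reaction energy less the formyl member's, is what a formal exchange would cost or give: the methyl member's reaction forwards together with the formyl member's backwards.

From electronic energy to free energy, +18.8 kcal/mol is the shift of the formyl member's reaction energy and +19.4 kcal/mol that of the methyl member's; the difference was -2.9 kcal/mol and becomes -2.3 kcal/mol: a change of 0.6 kcal/mol.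

For 319 counted pairs from 277 reactions of the class, this change of the kind of energy shifts a reaction energy by 18.9 kcal/mol and the difference within a pair by 0.6 kcal/mol, median sizes; in eight pairs out of ten the difference changes by at most 1.1 kcal/mol; 233 pairs can be ranked in electronic energy, and in free energy the ranking is unchanged in 213, reversed in none and lost, as too close, in 20; this pair is one of the pairs counted for the class.

In the case of one more pair from this class, take the difference as it stands in electronic energy and use that value in free energy: eight pairs out of ten stay within 1.1 kcal/mol; the lower member stays the lower in 213 of 233 pairs that can be ranked; one reaction energy alone shifts by 18.9 kcal/mol in the median, at least double the 0.6 kcal/mol of a difference; the 1.1 kcal/mol reflects how the differences scatter, not how accurate the harmonic treatment is.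

Carried over unchanged, this pair's difference would be off by 0.6 kcal/mol, within the 1.1 kcal/mol allowed; and the methyl member keeps the lower reaction energy from electronic energy to free energy.

How often such an estimate holds was counted on some computed cases of the class; for further cases it may hold less often.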